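Which bonds have to be made and broken is read off the reaction as drawn: `Clc1ccccc1[C:7]#[N+:9][S-:3].CS[CH:4]=[CH2:1]>>CS[C@H:4]1[C:7](c2ccccc2Cl)=[N:9][S:3][CH2:1]1`. As drawn, from left to right, this step is a 1,3-dipolar cycloaddition of a nitrile sulfide to an alkene.

Which bonds are new? Two bonds form: C7-C4 and S3-C1. No bond breaks as drawn. C4-C1 drops to a single bond, and C7-N9, triple on the left, is double on the right.

What does the nitrile sulfide bring? In `Clc1ccccc1[C:7]#[N+:9][S-:3]` the chain runs C7, N9, S3, with a formal positive charge on N9 and a formal negative charge on S3. S3 is the terminal atom of that chain and bears no substituent. C7 bears a chlorophenyl ring, whose chlorine stands on the ring carbon next to the one bonded to C7.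

What does the alkene bring? In `CS[CH:4]=[CH2:1]` the double bond joins C4 and C1. C4 bears one hydrogen and a methylthio group, bonded through its sulfur. C1 is a methylene end with two hydrogens and no substituent.

Which end meets which? As drawn, C7 of the nitrile sulfide bonds to C4, the alkene carbon with the methylthio group, and S3 bonds to the methylene end C1.

What is new in the product? The molecule `CS[C@H:4]1[C:7](c2ccccc2Cl)=[N:9][S:3][CH2:1]1` is neutral and has a new ring of five atoms, holding one sulfur and one nitrogen next to each other. C4 is now a stereocentre, drawn as one configuration, and bears the methylthio group and one hydrogen inside that ring.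

Both barriers are electronic energies in the gas phase, counted from the separated molecules, on geometries from B3LYP-D3(BJ)/def2-SVP. 13.1 kcal/mol at M06-2X/def2-TZVP, 10.5 kcal/mol at ωB97M-V/def2-TZVP: this step's barrier moves by -2.6 kcal/mol between the two. For that change the class's median is -1.4 kcal/mol over 453 steps computed alike; eight of ten lie between -2.0 kcal/mol and -0.9 kcal/mol; this step lies under the lower end of that span. The barrier at M06-2X/def2-TZVP with the class's median added came within 0.6 kcal/mol of the barrier at ωB97M-V/def2-TZVP in eight of ten or more of these steps: allow for as much on a next step of the class. On this step itself 13.1 kcal/mol with the median added gives 11.7 kcal/mol, 1.2 kcal/mol from the 10.5 kcal/mol at ωB97M-V/def2-TZVP: outside that allowance.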